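`CC(C)(C)[CH:3]=[C:4]=O.CC(C)[CH:5]=[O:2]>>CC(C)[C@@H:5]1[C@H:3](C(C)(C)C)[C:4](=O)[O:2]1`

`O=[C:4]=[CH:3]F.CC(C)[CH:5]=[O:2]>>CC(C)[C@H:5]1[C@@H:3](F)[C:4](=O)[O:2]1`

The two reactions drawn here belong to one class: read from left to right, each is a [2+2] cycloaddition of a ketene with a carbonyl compound to a beta-lactone.

Note to self: the aldehyde is the same in both reactions, `CC(C)[CH:5]=[O:2]`. Its carbonyl carbon C5 carries an isopropyl group and a hydrogen, and its carbonyl oxygen is O2. The other partner is a ketene with one substituent, C3 being the terminal carbon and C4 the central carbon that carries its own oxygen. The bond changes are shared too: C3-C5 forms and C4-O2 forms, while C3-C4 drops to a single bond and C5-O2 drops to a single bond. The one group that is changed sits on C3, an atom that gains a bond: the tert-butyl member has a tert-butyl group there, the fluoro member a fluorine atom, each beside one hydrogen. The ketene of the tert-butyl member is `CC(C)(C)[CH:3]=[C:4]=O`, and that of the fluoro member is `O=[C:4]=[CH:3]F`. Each product is a lactone with a four-membered ring of three carbons and one oxygen: `CC(C)[C@H:5]1[O:2][C:4](=O)[C@H:3]1C(C)(C)C` for the tert-butyl member, `CC(C)[C@@H:5]1[O:2][C:4](=O)[C@@H:3]1F` for the fluoro member. The ring runs C3, C4, O2, C5, with the carbonyl group at C4, the changed group on C3 and the isopropyl group on C5.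

Every barrier below is an electronic energy at B3LYP-D3(BJ)/def2-SVP; the energies in both media rest on the geometries optimised in the gas phase; both members' barriers are counted from the separated molecules; at 1.0 kcal/mol or less a gap counts as too close to call.

The tert-butyl member comes to a barrier of 19.7 kcal/mol in the gas phase, the fluoro member to one of 12.6 kcal/mol; the fluoro member's is the lower by 7.1 kcal/mol.

In a conductor-like polarizable continuum model of toluene, the tert-butyl member has a barrier of 20.2 kcal/mol and the fluoro member one of 12.5 kcal/mol: the two lie 7.7 kcal/mol apart, and the fluoro member has the lower barrier.

The change from the gas phase to the conductor-like model of toluene moves the tert-butyl member's barrier by +0.5 kcal/mol and the fluoro member's by -0.1 kcal/mol; the fluoro member's barrier less the tert-butyl member's makes a gap of -7.1 kcal/mol before the change and of -7.7 kcal/mol after, a move of 0.6 kcal/mol.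

With 458 pairs of 356 reactions of this class counted, 0.5 kcal/mol is the median size of a barrier's move and 0.3 kcal/mol that of a gap's; eight of ten gaps move by 0.7 kcal/mol or less; counted over the 335 pairs whose gap is called in the gas phase: the same order in the conductor-like model of toluene in 318, the other order in none, too close to call in 17; the count holds this pair too.

Should a further pair of this class come up, the estimate of the gap in the conductor-like model of toluene is the gap in the gas phase, to within 0.7 kcal/mol in eight cases of ten; a single barrier moves further, though by less than twice as much: 0.5 kcal/mol in the median against 0.3 kcal/mol; none of these numbers says how accurate the continuum model is.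

With 0.6 kcal/mol, the move of this pair's gap lies within the 0.7 kcal/mol that eight of ten keep; and the order stands: the lower barrier is the fluoro member's in the gas phase and in the conductor-like model of toluene.

How often such an estimate holds was counted on some computed cases of the class; for further cases it may hold less often.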